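At the reactant end of the path stand a six-membered ring that carries one fluorine and a two-carbon alkene, and the reaction as drawn is `F[C:10]1=[CH:2][CH2:3][CH2:5][CH:12]=[CH:9]1.[CH2:7]=[CH2:8]>>F[c:10]1[cH:2][cH:3][cH:5][cH:12][cH:9]1.[CH3:7][CH3:8]`.

The step drawn here, read from left to right, is a transfer of two hydrogens from a dihydroarene to an alkene, drawn as one step.

In the ring, C10 carries the fluorine and is double-bonded to C2, while C12 and C9 share the other double bond. C3 and C5 are the two saturated ring atoms, bonded to each other and to C2 and C12 respectively. C3 holds H3 and C5 holds H5, and each of these two carbons carries one further hydrogen that stays in place. Two bonds must break, H3-C3 and C5-H5, and two must form, H3-C7 and H5-C8. H3 goes to C7 and H5 goes to C8, so each alkene carbon receives one hydrogen, and C10 gives up none. In the drawing, C7-C8 drops to a single bond, the ring ends as fluorobenzene and the alkene ends as ethane.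

By bond order is meant the Wiberg bond order in the IAO basis, by charge the IAO charge. As for the energies, what follows is electronic energy at B3LYP-D3(BJ)/def2-SVP in the gas phase wherever nothing else is named, with each barrier counted from the complex of the two partners.

Where do H3 and H5 stand on their way from C3 to C7 and from C5 to C8? At 49% of the stretch of the path in which the bonds change the electronic energy at B3LYP-D3(BJ)/def2-SVP in the gas phase is 26.4 kcal/mol above the complex of the two partners, with H3-C7 at 1.50 Å (bond order 0.33), H5-C8 at 1.50 Å (0.33), H3-C3 at 1.26 Å (0.60), C5-H5 at 1.27 Å (0.59).

Where does the transition state lie on this stretch? The transition state lies at 51% of the stretch of the path in which the bonds change, and judged by how far the bond changes have come, the transition state is central.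

How high is the barrier to it? The calculation gives a barrier in electronic energy above the complex of the two partners at B3LYP-D3(BJ)/def2-SVP in the gas phase that comes to 26.6 kcal/mol, and beside it stands a barrier in electronic energy above the complex of the two partners at ωB97M-V/def2-TZVP//B3LYP-D3(BJ)/def2-SVP in the gas phase that comes to 36.8 kcal/mol.

Do the two ring bonds H3-C3 and C5-H5 give way one after the other, or together? Along the path C5-H5 and H3-C3 change together. Is one of them further along at the transition state? At the transition state, H3-C3 and C5-H5 are about equally far along.

And the two new bonds on the alkene, H3-C7 and H5-C8? Along the path H5-C8 and H3-C7 change together. Which of them has come further at the transition state? At the transition state, H5-C8 and H3-C7 are about equally far along.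

The path has a single stage.

Where are H3 and H5 further on, between the same pairs of carbons? At 77% of the stretch of the path in which the bonds change the electronic energy at B3LYP-D3(BJ)/def2-SVP in the gas phase is 5.1 kcal/mol below the complex of the two partners, with H3-C7 at 1.10 Å (bond order 0.84), H5-C8 at 1.10 Å (0.85), H3-C3 at 1.68 Å (0.11), C5-H5 at 1.69 Å (0.11).

The point at 77% of that stretch is not the path's end: its energy stands 38.9 kcal/mol above the minimum at the product end of the path. The calculation finds a reaction energy in electronic energy between the minima at the two ends of the path at B3LYP-D3(BJ)/def2-SVP in the gas phase that comes to -44.0 kcal/mol.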